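Notes on one step, drawn with labels: `CC(=O)/[CH:1]=[N+:8](/C)[CH2-:2].C[C:7](C=O)=[CH2:5]>>CC(=O)[C@@H:1]1[N:8](C)[CH2:2][C@@:7](C)(C=O)[CH2:5]1`.

On seeing these structures, the forecaster thought that the two new bonds would form to unequal extents. As drawn, from left to right, this step is a 1,3-dipolar cycloaddition of an azomethine ylide to an alkene. Partner A is `[CH2-:2]/[N+:8](C)=[CH:1]\C(C)=O`, which bears C1, C2 and N8, and partner B is `[CH2:5]=[C:7](C)C=O`, which bears C5 and C7.

Reading the drawing before anything else: C1 carries the acetyl group, N8 carries a methyl group, and C2 is a bare methylene end. On the other molecule, C7 carries a methyl group and the formyl group, while C5 is the terminal methylene. Two bonds form, C1-C5 and C2-C7, and C5-C7 and C1-N8 each drop to a single bond. The drawn product holds a five-membered ring with one nitrogen in it.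

Now the reasoning from those structures alone. The forecaster reasoned that C2 would be the more electron-rich end of the ylide. It reasoned that C1 would be deactivated somewhat by its acetyl group. The forecaster judged that C5 would be the naturally electrophilic end of partner B. It thought that C5 would also be the carbon best able to accept charge. The forecaster reasoned that C2-C7 would stay long since C7 would become quaternary. It expected C1-C5 to be the shorter, more developed bond and C2-C7 the longer one.

On the barrier, the forecaster reasoned that a ylide carrying a carbonyl group would react more slowly than a bare one. It expected an extra cost from pairing the most nucleophilic ylide carbon with the carbon of partner B that carries two substituents. It also expected an entropic penalty for bringing two separated molecules together.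

On the look of the transition state, the forecaster pictured one bond clearly developing and the other still open. It pictured the ring as short of its final shape as well. It concluded that the transition state would be central, sitting between reactant and product.

Now the calculation, one item at a time, with geometry to start. The optimised saddle point has C1-C5 at 2.19 Å at the transition state. The forecast of 2.20 Å for C1-C5 turned out 0.01 Å too long, which counts as a hit. The other new bond comes in with C2-C7 at 2.50 Å. The forecast of 2.50 Å for C2-C7 turned out exactly right, which counts as a hit. For a yardstick, the closed ring has C1-C5 at 1.56 Å at the product end of the path and C2-C7 at 1.58 Å.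

That covers the distances. Charges are IAO charges and bond orders are Wiberg bond orders in the IAO basis, at B3LYP-D3(BJ)/def2-SVP. How far have the new bonds come at the saddle point? The computed structure carries a C1-C5 bond order of 0.38 at the transition state and a C2-C7 bond order of 0.21. Expressed as progress, C1-C5 stands at 37% of its change in bond order, and C2-C7 stands at 20% of its change in bond order. On average the two forming bonds stand at 28% of their change in bond order. Alongside these goes a synchronicity of 0.71 at the transition state. The bonds already present in partner A and partner B deserve a glance too: the same structure has a C5-C7 bond order of 1.45 at the transition state and a C2-N8 bond order of 1.43. The path has a single stage. The blind forecast that the transition state would be central does not hold: this is an early transition state.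

Next, what passes between the two molecules. Partner A has given up 0.24 e of charge at the transition state, and partner B has taken up 0.24 e of charge at the transition state. What do the frontier orbitals look like? Partner A has the HOMO of partner A at -5.2 eV at B3LYP-D3(BJ)/def2-SVP and the LUMO of partner A at -1.3 eV at B3LYP-D3(BJ)/def2-SVP. Partner B has the HOMO of partner B at -7.1 eV at B3LYP-D3(BJ)/def2-SVP and the LUMO of partner B at -1.9 eV at B3LYP-D3(BJ)/def2-SVP. Pairing them across the two molecules, the gap from the HOMO of partner B to the LUMO of partner A at B3LYP-D3(BJ)/def2-SVP, 5.8 eV, is larger than the gap from the HOMO of partner A to the LUMO of partner B at B3LYP-D3(BJ)/def2-SVP, 3.4 eV.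

That leaves the energies. The level is B3LYP-D3(BJ)/def2-TZVP//B3LYP-D3(BJ)/def2-SVP in the gas phase, the energies are given in free energy (low modes after Grimme, 1 M) and a barrier is counted from the separated molecules, unless something else is named. One thing to look at is the price of bending each molecule into its saddle-point shape: the electronic distortion energy of partner A at B3LYP-D3(BJ)/def2-SVP in the gas phase, 9.5 kcal/mol, is smaller than that of partner B, 10.8 kcal/mol. Set against that price stands an electronic interaction energy of -25.8 kcal/mol between the two distorted partners at the transition state at B3LYP-D3(BJ)/def2-SVP in the gas phase. For the step as a whole, the calculation has a reaction energy of -20.4 kcal/mol at B3LYP-D3(BJ)/def2-TZVP//B3LYP-D3(BJ)/def2-SVP in the gas phase, in free energy (low modes after Grimme, 1 M), between the separate, relaxed molecules of the two sides. The climb to the saddle point comes out as a 13.0 kcal/mol barrier at B3LYP-D3(BJ)/def2-TZVP//B3LYP-D3(BJ)/def2-SVP in the gas phase, in free energy (low modes after Grimme, 1 M), above the separated molecules. The blind forecast of 21.0 kcal/mol for the barrier in free energy (low modes after Grimme, 1 M) above the separated molecules at B3LYP-D3(BJ)/def2-TZVP//B3LYP-D3(BJ)/def2-SVP in the gas phase turned out 8.0 kcal/mol too high. For steps of this kind the more reliable ωB97M-V/def2-TZVP puts the reaction energy about 14 kcal/mol lower than B3LYP-D3(BJ)/def2-TZVP does, which would make it about -34 kcal/mol in free energy for this step.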